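In `C/[CH:6]=[N:2]/[C:3](C)(C)[C:8]#N>>C/[CH:6]=[N+:2](\[C:8]#N)[C-:3](C)C`, the bond N2-C8 has to be made and the bond C3-C8 has to be broken.

The steps of one class all share one pattern of changing bonds between the same elements; in this step a carbon-nitrogen bond forms and a carbon-carbon bond breaks; the members are steps that start from one molecule, taken from two public data sets and computed anew. Of a structure only the changing bonds, and which of them have an atom in common, decide on membership; 10 non-hydrogen atoms is the largest member's size.

The reactant is an open-chain imine with a cyano group on the carbon attached to its nitrogen. C6 carries a methyl group and one hydrogen, and a double bond joins it to N2. The only other neighbour of N2 is C3. C3 bears two methyl groups and the cyano group, and its fourth bond goes to N2. C8 is the carbon of that cyano group, tied to the cyano nitrogen by a triple bond, and it is the atom that the two changing bonds have in common. N2 and C3 are direct neighbours, so the cyano group changes place between two adjacent atoms, from carbon to nitrogen. One molecule goes in and one comes out, with the same atoms.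

What is new in the product is the bond N2-C8. N2 now bears three carbons, C6, C3 and C8, and a formal positive charge. C3, right beside it, bears a formal negative charge and keeps two methyl groups as its only other substituents.

Barriers from the minimum at the reactant end of the path, in electronic energy, in the gas phase, on geometries optimised at B3LYP-D3(BJ)/def2-SVP. At B3LYP-D3(BJ)/def2-SVP this step's barrier is 73.6 kcal/mol, at ωB97M-V/def2-TZVP 83.8 kcal/mol: a move by +10.2 kcal/mol. That move has a median of -1.9 kcal/mol in its class (297 steps computed alike) and runs from -5.2 kcal/mol to +5.7 kcal/mol in eight of ten: this step lies over the upper end of that span. A median move of -1.9 kcal/mol is less than the scatter around it: the allowance counts for more than the median; what carries over to a next step computed alike is the barrier at B3LYP-D3(BJ)/def2-SVP plus the class's median, with an allowance of 7.6 kcal/mol, as an estimate of the barrier at ωB97M-V/def2-TZVP: in the class itself that held for eight of ten or more of the steps. This step's own two misses: 10.2 kcal/mol with nothing added, 12.1 kcal/mol with the median added (71.7 kcal/mol against 83.8 kcal/mol); the second is outside the allowance; here the barrier at B3LYP-D3(BJ)/def2-SVP taken as it is lies nearer than the sum. This step belongs to the 297 steps counted.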